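`C[c:6]1[n:7][n:10][cH:8][n:1][n:3]1.COC(=O)[C:5]#[C:11]C(F)(F)F`

A methyl group on C6 and a hydrogen on C8 mark the azine `C[c:6]1[n:7][n:10][cH:8][n:1][n:3]1`; a methyl ester group on C5 and a trifluoromethyl group on C11 mark the alkyne `COC(=O)[C:5]#[C:11]C(F)(F)F`; the product as drawn is `COC(=O)[C:5]1=[C:11](C(F)(F)F)[C@@H:8]2[N:10]=[N:7][C@@:6]1(C)[N:3]=[N:1]2`. The step drawn here, read from left to right, is a Diels-Alder reaction of an azine with an alkyne. The azine is a methyl-substituted tetrazine: a six-membered ring of two carbons and four nitrogens, in which the nitrogens stand in two adjacent pairs. Along that ring, C6 is joined to C8 through N7 and N10 on one side and through N3 and N1 on the other. The alkyne holds its triple bond between C5 and C11. Two bonds are new on the product side: C6-C5, joining the carbon with the methyl group to the carbon with the ester group, and C8-C11, joining the carbon with the hydrogen to the carbon with the trifluoromethyl group. No connection between atoms is gone. The triple bond C5-C11 drops to a double bond. C6-N3, C6-N7, N1-C8 and N10-C8 each drop to a single bond, while N3-N1 and N7-N10 each rise to a double bond. The product is bicyclic, with C6 and C8 as bridgeheads linked by three two-atom bridges: C5-C11, N7-N10 and N3-N1. C6 keeps its methyl group and C8 its hydrogen, and both bridgeheads are drawn with a defined configuration. Reaction energies are differences between the separate, relaxed molecules of the two sides; all energies are electronic energies in the gas phase; one set of geometries, optimised at B3LYP-D3(BJ)/def2-SVP, serves both levels. This step's reaction energy is -36.8 kcal/mol at B3LYP/def2-SVP and -47.8 kcal/mol at B3LYP-D3(BJ)/def2-SVP: the reaction energy shifts by -11.0 kcal/mol. For this class (182 counted steps), the same change of level shifts the reaction energy by -8.8 kcal/mol in the median, by -11.0 kcal/mol to -6.9 kcal/mol in eight of ten; this step is among those counted and lies at the lower end of that span. On a further step of the class, its reaction energy at B3LYP/def2-SVP less 8.8 kcal/mol stands for the one at B3LYP-D3(BJ)/def2-SVP, with a margin of 2.2 kcal/mol, as far as that span reaches from the median; such a margin covers the move from one level to the other and says nothing of the error left at the second. Applied to this step, the rule turns -36.8 kcal/mol into -45.6 kcal/mol (less 8.8 kcal/mol); at B3LYP-D3(BJ)/def2-SVP the calculation gives -47.8 kcal/mol, a gap of 2.2 kcal/mol, inside the margin; if the 8.8 kcal/mol is left out, the gap comes to 11.0 kcal/mol.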